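What sits on the reacting atoms? The drawing answers that first: `O=[C:9]=[C:2](F)F.N#CC[C:8]#[C:5]C(F)(F)F>>N#CC[C:8]1=[C:5](C(F)(F)F)[C:9](=O)[C:2]1(F)F`. Two fluorine atoms sit on C2, and C9 next to it carries the oxygen. On the other partner, C5 bears the trifluoromethyl group, and C8 bears a methylene that leads on to the cyano group. The new bonds C2-C8 and C9-C5 are drawn in the product. C2-C9 drops to a single bond, and the triple bond C5-C8 is a double bond in the product. The product holds a four-membered ring. As drawn, from left to right, this step is a [2+2] cycloaddition of a ketene with an alkyne to a cyclobutenone.

How high is the barrier of this step? And what does the word barrier have to specify: which kind of energy, and counted from which zero? A convention has to come before any number: unless the sentence names something else, read every energy as electronic energy at ωB97M-V/def2-TZVP on geometries from B3LYP-D3(BJ)/def2-SVP in the gas phase and every barrier as measured from the separated molecules. On that footing the saddle point stands at a 12.6 kcal/mol barrier above the separated molecules, in electronic energy at ωB97M-V/def2-TZVP//B3LYP-D3(BJ)/def2-SVP in the gas phase.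

Is bare electronic energy all that has to be known? The zero-point term brings a 12.8 kcal/mol barrier above the separated molecules, in electronic energy with zero-point energy at ωB97M-V/def2-TZVP//B3LYP-D3(BJ)/def2-SVP in the gas phase. Enthalpy comes next, with a 12.5 kcal/mol barrier above the separated molecules, in enthalpy at ωB97M-V/def2-TZVP//B3LYP-D3(BJ)/def2-SVP in the gas phase.

The free energy of activation is the difference in Gibbs free energy between the transition state and the starting point, the quantity that enters the rate of a step in transition-state theory. What value does it take here? The harmonic treatment arrives at a 25.2 kcal/mol barrier above the separated molecules, in free energy (harmonic, 1 atm) at ωB97M-V/def2-TZVP//B3LYP-D3(BJ)/def2-SVP in the gas phase. And what of the low modes? Their treatment brings a 26.2 kcal/mol barrier above the separated molecules, in free energy (low modes after Grimme, 1 atm) at ωB97M-V/def2-TZVP//B3LYP-D3(BJ)/def2-SVP in the gas phase.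

The standard state is a further choice to check. One route arrives at a 23.3 kcal/mol barrier above the separated molecules, in free energy (harmonic, 1 M) at ωB97M-V/def2-TZVP//B3LYP-D3(BJ)/def2-SVP in the gas phase. The other arrives at a 24.3 kcal/mol barrier above the separated molecules, in free energy (low modes after Grimme, 1 M) at ωB97M-V/def2-TZVP//B3LYP-D3(BJ)/def2-SVP in the gas phase.

All of these start from the separated molecules. Yet the two partners also form a complex, so what does the count look like from there? The climb comes out as a 16.4 kcal/mol barrier above the complex of the two partners, in electronic energy at ωB97M-V/def2-TZVP//B3LYP-D3(BJ)/def2-SVP in the gas phase. The same zero carries an 18.8 kcal/mol barrier above the complex of the two partners, in free energy (harmonic, 1 M) at ωB97M-V/def2-TZVP//B3LYP-D3(BJ)/def2-SVP in the gas phase.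

How far apart do the two zeros lie? Counted from the complex of the two partners the barrier in electronic energy at B3LYP-D3(BJ)/def2-SVP in the gas phase is 6.1 kcal/mol higher than counted from the separated molecules. The depth of the complex is no sharp number here: in a double-zeta basis close partners borrow each other's basis functions, and that lowers both the complex and the transition state by a few kcal/mol against the separated molecules.

Where does the step lead? The step has a reaction energy that comes to -69.9 kcal/mol between the minima at the two ends of the path, in electronic energy at ωB97M-V/def2-TZVP//B3LYP-D3(BJ)/def2-SVP in the gas phase. The same path shows a reaction energy that comes to -68.4 kcal/mol between the minima at the two ends of the path, in electronic energy at B3LYP-D3(BJ)/def2-SVP in the gas phase.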